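`Clc1cccc([N:4]=[N+:8]=[N-:2])c1.C[C:1]#[C:9]Br>>C[c:1]1[n:4](-c2cccc(Cl)c2)[n:8][n:2][c:9]1Br`

`CC(C)(C)[N:4]=[N+:8]=[N-:2].C[C:1]#[C:9]Br>>CC(C)(C)[n:4]1[n:8][n:2][c:9](Br)[c:1]1C`

The pair shown is made of two reactions of a single class: from left to right as drawn, a 1,3-dipolar cycloaddition of an azide to an alkyne each time.

The 3-chlorophenyl member and the tert-butyl member share one left-hand partner: the alkyne, with a methyl group on C1 and a bromine atom on C9. The other left-hand partner, in each member, is an azide, its three nitrogens in the chain N4, N8, N2, with N2 at the free end. The right-hand side of each member is a single molecule, in which those three nitrogens and the two alkyne carbons make up a triazole, a ring of five atoms. Two bonds are new on that side, for both members alike: N4-C1 and N2-C9. As drawn, no bond is gone outright. C1-C9, a triple bond on the left, is a ring bond on the right, and N4-N8 and N8-N2, double bonds on the left, are ring bonds on the right as well. The one group that is changed is the substituent on N4, a 3-chlorophenyl group in the 3-chlorophenyl member and a tert-butyl group in the tert-butyl member. On the left it sits at the end of the azide chain opposite N2; on the right it sits on ring atom N4, with C1 and N8 as neighbours. On both sides it is bonded directly to an atom that takes a new bond; the chlorine of the aromatic ring stands further off, at the meta position.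

For both members the reaction energy is taken between the separate, relaxed molecules of the two sides, right-hand side less left-hand side; reactants and products keep the structures optimised at B3LYP-D3(BJ)/def2-SVP, at whichever level their energy is computed; what is compared throughout is the electronic reaction energy in the gas phase; lower means further towards the negative; at 1.0 kcal/mol or less apart, two reaction energies are too close to call. The 3-chlorophenyl member has a reaction energy of -72.1 kcal/mol at B3LYP-D3(BJ)/def2-SVP, the tert-butyl member one of -73.6 kcal/mol; the tert-butyl member's reaction energy is the lower of the two, by 1.5 kcal/mol. For the reaction energy at ωB97M-V/def2-TZVP the calculation returns -73.9 kcal/mol for the 3-chlorophenyl member and -74.9 kcal/mol for the tert-butyl member: a difference of 1.0 kcal/mol, too close to call. The difference, the tert-butyl member's reaction energy less the 3-chlorophenyl member's, is itself a reaction energy: that of a formal exchange, the tert-butyl member's reaction run forwards and the 3-chlorophenyl member's run backwards. On going from B3LYP-D3(BJ)/def2-SVP to ωB97M-V/def2-TZVP the reaction energy of the 3-chlorophenyl member shifts by -1.8 kcal/mol, the one of the tert-butyl member by -1.3 kcal/mol; the difference reads -1.5 kcal/mol at B3LYP-D3(BJ)/def2-SVP and -1.0 kcal/mol at ωB97M-V/def2-TZVP and so changes by 0.5 kcal/mol. Within the class (420 counted pairs from 327 reactions), 0.4 kcal/mol is the median size of a difference's change, 0.6 kcal/mol that of a reaction energy's shift; in eight pairs out of ten the change is 0.8 kcal/mol or less; a lower member can be named at B3LYP-D3(BJ)/def2-SVP in 264 pairs: at ωB97M-V/def2-TZVP the same member is lower in 237, the other in none, and the call is too close in 27; that count includes this pair. Given a further pair from this class, the difference at B3LYP-D3(BJ)/def2-SVP serves as the estimate at ωB97M-V/def2-TZVP, to within 0.8 kcal/mol eight times out of ten; in 237 of the 264 ranked pairs the lower member stays the same; the 0.4 kcal/mol of a difference compares with 0.6 kcal/mol for a reaction energy on its own: larger, though not double; what is measured is the change of level, not the error of either level. The rule, applied to this pair, misses by 0.5 kcal/mol, within the 0.8 kcal/mol allowed; the tert-butyl member lies lower at B3LYP-D3(BJ)/def2-SVP, while at ωB97M-V/def2-TZVP no lower member can be named.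

How often such an estimate holds was counted on some computed cases of the class; for further cases it may hold less often.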